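`C1CCC(/[CH:6]=[CH:2]\[CH2:9][O:5][C:7]#[N:1])C1>>C1CCC([C@@H:6]([N:1]=[C:7]=[O:5])[CH:2]=[CH2:9])C1`

`CC(C)O/[CH:6]=[CH:2]\[CH2:9][O:5][C:7]#[N:1]>>CC(C)O[C@@H:6]([CH:2]=[CH2:9])[N:1]=[C:7]=[O:5]`

Each of the two reactions drawn here, read from left to right, is a [3,3]-sigmatropic rearrangement of an allylic cyanate or thiocyanate to an isocyanate or isothiocyanate.

One group is changed between these two: the substituent on C6, which is a cyclopentyl ring in the cyclopentyl member and an isopropoxy group, bound through its own oxygen, in the isopropoxy member. The rest of the reactant is the same chain in both. C2 and C6 are joined by a double bond, C9 is the methylene carbon on C2, O5 is bound to C9, and C7 links O5 to N1 as the cyano group. Note for both members: the N1-C6 bond forms and the O5-C9 bond breaks. C2-C6 drops to a single bond, and C9-C2 rises to a double bond. C7-O5 rises to a double bond, and N1-C7, triple in the reactant, is a double bond in the product. The reacting atoms N1, C7, O5, C9, C2 and C6 form a ring of six atoms at the transition state. The changed group stands directly on C6, an atom that gains a bond, and is itself outside that ring. Each product is an isocyanate: N1 is bound to C6, C7 stands between N1 and O5, and C6 also carries the changed group, a hydrogen and a vinyl group made of C2 and C9.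

Both members' barriers are counted from the reactant at its lowest located minimum; no lower barrier is named where the two lie within 1.0 kcal/mol; no structure is optimised anew for either level: the geometries are those of B3LYP-D3(BJ)/def2-SVP; all barriers here are electronic energies in the gas phase. At M06-2X/def2-TZVP the calculation gives 21.5 kcal/mol for the cyclopentyl member and 15.5 kcal/mol for the isopropoxy member; the gap is 6.0 kcal/mol, and the lower barrier is the isopropoxy member's. For the cyclopentyl member the barrier at ωB97M-V/def2-TZVP is 19.0 kcal/mol, for the isopropoxy member it is 13.1 kcal/mol; the gap is 5.9 kcal/mol, and the lower barrier is the isopropoxy member's. From M06-2X/def2-TZVP to ωB97M-V/def2-TZVP the cyclopentyl member's barrier moves by -2.5 kcal/mol and the isopropoxy member's by -2.4 kcal/mol; taken as the isopropoxy member's barrier less the cyclopentyl member's, the gap is -6.0 kcal/mol at M06-2X/def2-TZVP and -5.9 kcal/mol at ωB97M-V/def2-TZVP, a move of 0.1 kcal/mol. For the 206 pairs counted in this class, which 148 reactions make up, by size, the median move is 2.4 kcal/mol for a barrier and 0.2 kcal/mol for a gap, and eight gaps of ten move by 0.3 kcal/mol or less; of the 139 pairs whose gap is called at M06-2X/def2-TZVP, the order is kept at ωB97M-V/def2-TZVP by 134, turned round by none and too close to call for 5; the count holds this pair too. For a further pair of this class, the gap at M06-2X/def2-TZVP carries over to ωB97M-V/def2-TZVP as it is, within 0.3 kcal/mol in eight cases of ten; a single barrier is another matter: its median move, 2.4 kcal/mol, is at least twice the gap's, 0.2 kcal/mol; the 0.3 kcal/mol comes from the spread of the gaps' moves and holds nothing of the error of either level. Worked on this pair: a move of 0.1 kcal/mol, within the 0.3 kcal/mol that eight of ten keep; the isopropoxy member has the lower barrier at M06-2X/def2-TZVP and at ωB97M-V/def2-TZVP alike: the order holds.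

How often such an estimate holds was counted on some computed cases of the class; for further cases it may hold less often.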